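Start with what the forecaster could see, and what it could not. It had the structures, the bonds that change, the level, the medium and the question. It saw no number of the calculation, and for the next few minutes you stand where it stood.

Here is the step as drawn: `C[C:5]1=[CH:8][C:6](=O)[C@:1]1(C)C(F)F>>C/[C:5]([CH:8]=[C:6]=O)=[C:1](\C)C(F)F`.

As drawn, from left to right, this step is an electrocyclic ring opening of a cyclobutenone to a vinylketene.

Read the left side first. The reactant holds a single four-membered ring. Going round it, you pass C1, C5, C8 and C6, and then you are back at C1. C6 carries the carbonyl oxygen. C5 carries a methyl group and a double bond to C8, and C8 bears one hydrogen. C1 is the quaternary carbon, with a methyl group and a difluoromethyl group on it.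

Now the right side. What has to happen to get there? The C6-C1 bond breaks, and the ring is gone. C6-C8 rises to a double bond, and C5-C1 rises to a double bond as well. C8-C5 drops to a single bond. The oxygen stays on C6, and each methyl group stays on its carbon.

How high should the climb be? The forecaster assumed a base value for the opening of an unsubstituted cyclobutenone. The forecaster inferred from the product geometry that the methyl on C1 would rotate outward and the difluoromethyl group inward, toward the ketene arm. The forecaster thought this inward rotation would be the less comfortable sense for a group with two fluorines. The forecaster reasoned that this would add a penalty to the base value, and that the quaternary carbon would add a small one.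

And the bond that breaks? The forecaster expected C6-C1 to be stretched past a normal single bond and not yet broken at the transition state. What should that transition state look like? The forecaster concluded that it would be central, neither clearly reactant-like nor clearly product-like.

Now leave the forecast and open the calculation. What follows is electronic energy at ωB97M-V/def2-TZVP on geometries from B3LYP-D3(BJ)/def2-SVP in the gas phase wherever nothing else is named, with each barrier counted from the minimum at the reactant end of the path.

Does a surrounding medium shift the climb? Going from the gas phase to the SMD (solvation model based on density) continuum model of toluene at B3LYP-D3(BJ)/def2-SVP, in electronic energy, moves the barrier, counted from the reactant at its lowest located minimum, by 0.5 kcal/mol, which counts as about the same. Going from the gas phase to the SMD (solvation model based on density) continuum model of acetonitrile at B3LYP-D3(BJ)/def2-SVP, in electronic energy, moves the barrier, counted from the reactant at its lowest located minimum, by 0.5 kcal/mol, which counts as about the same.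

How high is the climb itself? With the saddle point and the minima on both sides kept as optimised at B3LYP-D3(BJ)/def2-SVP, the barrier in electronic energy above the minimum at the reactant end of the path in the gas phase comes to 25.5 kcal/mol at B3LYP-D3(BJ)/def2-SVP, 25.7 kcal/mol at B3LYP/6-31G(d), 28.4 kcal/mol at PBE0-D3(BJ)/def2-SVP, 30.9 kcal/mol at ωB97X-D/def2-SVP and 27.9 kcal/mol at ωB97M-V/def2-TZVP. The blind forecast of 34.0 kcal/mol for the barrier in electronic energy above the minimum at the reactant end of the path at ωB97M-V/def2-TZVP//B3LYP-D3(BJ)/def2-SVP in the gas phase came out 6.1 kcal/mol too high.

What separates the vinylketene from the cyclobutenone? The computed answer is a reaction energy in electronic energy between the minima at the two ends of the path at ωB97M-V/def2-TZVP//B3LYP-D3(BJ)/def2-SVP in the gas phase that comes to 3.9 kcal/mol.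

Back to the bond that has to go. The optimised structures place C6-C1 at 1.58 Å at the reactant end of the path and C6-C1 at 2.17 Å at the transition state. On that distance, the forecast of 2.15 Å for C6-C1 came out 0.02 Å too short, which counts as a hit.

Bond orders and charges come next: the charges are IAO charges and the bond orders are of Wiberg's kind, in the IAO basis, at B3LYP-D3(BJ)/def2-SVP. Take the carbonyl carbon and the quaternary carbon, the two atoms of the bond in question, and you meet C6 with a charge of 0.37 e at the reactant end of the path and C1 with a charge of -0.05 e. At the top of the climb you meet C6 with a charge of 0.39 e at the transition state and C1 with a charge of -0.10 e.

How far has each of the four bonds come? The bond that breaks shows a C6-C1 bond order of 0.37, and C6-C1 has made 61% of its change in bond order. The three others show a C6-C8 bond order of 1.35, a C5-C1 bond order of 1.28 and a C8-C5 bond order of 1.39.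

Does anything interrupt the path on its way across? The path runs in one stage.

And the look of the saddle point? The blind forecast that the transition state would be central does not hold: this is a late transition state.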